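`[CH:7]#[N+:1][O-:6].CC[C:4](C)=[CH2:8]`

Look at one position today: the group on C7. Seven groups are tried there: hydrogen, cyclopropyl, trifluoromethyl, bromo, ethyl, vinyl and chloro.

What do all seven share? Take the hydrogen member as your drawing: `[CH:7]#[N+:1][O-:6].CC[C:4](C)=[CH2:8]>>CC[C@@:4]1(C)[O:6][N:1]=[CH:7][CH2:8]1`. The chain C7, N1, O6 of `[CH:7]#[N+:1][O-:6]` meets the second reactant, `[CH2:8]=[C:4](C)CC`, whose double bond joins C8, a methylene end, to C4, the carbon that bears a methyl and an ethyl group. Two bonds form, C7-C8 and O6-C4, and no bond breaks. C8-C4 drops to a single bond. C7-N1 is drawn triple in the reactant and double in the product. At the transition state the reacting atoms form a ring of five atoms. The drawn product, `CC[C@:4]1(C)[CH2:8][CH:7]=[N:1][O:6]1`, carries the closed ring O6, N1, C7, C8, C4.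

What differs from member to member? Only the group on C7. That group is bonded directly to a reacting atom, the one that takes up the new bond to C8, and in the product it stays on C7, between N1 and C8 in the ring's neighbourhood of bonds. Read the drawings and you get three sets. Hydrogen stands alone. Four members attach through carbon: `[O-][N+]#CC1CC1`, `[O-][N+]#CC(F)(F)F`, `CCC#[N+][O-]` and `C=CC#[N+][O-]`. Two attach through a halogen: `[O-][N+]#CBr` and `[O-][N+]#CCl`. The second reactant is the same in all seven, with the same groups on C4 and C8.

Three questions are open. What energy does each ring closure give? How high is each barrier? What else changes along with that barrier?

One convention covers everything that comes: barriers are counted from the separated molecules; unless something else is named they are given in electronic energy, in the gas phase, at ωB97M-V/def2-TZVP//B3LYP-D3(BJ)/def2-SVP.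

Begin with the reaction energies, set by set as you go down the list. The calculation gives a reaction energy for the hydrogen member of -51.9 kcal/mol in electronic energy between the separate, relaxed molecules of the two sides at ωB97M-V/def2-TZVP//B3LYP-D3(BJ)/def2-SVP in the gas phase. Next comes a reaction energy for the cyclopropyl member of -52.5 kcal/mol in electronic energy between the separate, relaxed molecules of the two sides at ωB97M-V/def2-TZVP//B3LYP-D3(BJ)/def2-SVP in the gas phase. Then you have a reaction energy for the trifluoromethyl member of -60.6 kcal/mol in electronic energy between the separate, relaxed molecules of the two sides at ωB97M-V/def2-TZVP//B3LYP-D3(BJ)/def2-SVP in the gas phase. Put beside it a reaction energy for the bromo member of -61.4 kcal/mol in electronic energy between the separate, relaxed molecules of the two sides at ωB97M-V/def2-TZVP//B3LYP-D3(BJ)/def2-SVP in the gas phase. Now take a reaction energy for the ethyl member of -51.6 kcal/mol in electronic energy between the separate, relaxed molecules of the two sides at ωB97M-V/def2-TZVP//B3LYP-D3(BJ)/def2-SVP in the gas phase. After that stands a reaction energy for the vinyl member of -53.5 kcal/mol in electronic energy between the separate, relaxed molecules of the two sides at ωB97M-V/def2-TZVP//B3LYP-D3(BJ)/def2-SVP in the gas phase. The list closes with a reaction energy for the chloro member of -64.4 kcal/mol in electronic energy between the separate, relaxed molecules of the two sides at ωB97M-V/def2-TZVP//B3LYP-D3(BJ)/def2-SVP in the gas phase.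

With those values in front of you, can a straight line be drawn? Across the series the barrier in electronic energy above the separated molecules at ωB97M-V/def2-TZVP//B3LYP-D3(BJ)/def2-SVP in the gas phase goes up as the reaction energy in electronic energy between the separate, relaxed molecules of the two sides at ωB97M-V/def2-TZVP//B3LYP-D3(BJ)/def2-SVP in the gas phase goes up. A line through the 7 members gives the barrier in electronic energy above the separated molecules at ωB97M-V/def2-TZVP//B3LYP-D3(BJ)/def2-SVP in the gas phase a slope of 0.4 kcal/mol per kcal/mol against the reaction energy in electronic energy between the separate, relaxed molecules of the two sides at ωB97M-V/def2-TZVP//B3LYP-D3(BJ)/def2-SVP in the gas phase, with r squared 0.96 and a scatter of 0.4 kcal/mol.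

How does such a line stand up to a test? Take one member out, draw the line through the other six, and ask where it puts the one you removed. A line against the reaction energy in electronic energy between the separate, relaxed molecules of the two sides at ωB97M-V/def2-TZVP//B3LYP-D3(BJ)/def2-SVP in the gas phase that was fitted without the chloro member puts the barrier in electronic energy above the separated molecules at ωB97M-V/def2-TZVP//B3LYP-D3(BJ)/def2-SVP in the gas phase of that member at 8.7 kcal/mol, which came out 0.1 kcal/mol too high.

Now the barriers themselves, two at a time. Start with the hydrogen and cyclopropyl groups: the barrier in electronic energy above the separated molecules at ωB97M-V/def2-TZVP//B3LYP-D3(BJ)/def2-SVP in the gas phase for the hydrogen member, 14.3 kcal/mol, is higher than that for the cyclopropyl member, 12.8 kcal/mol. Go on to two further groups that attach through carbon: the barrier in electronic energy above the separated molecules at ωB97M-V/def2-TZVP//B3LYP-D3(BJ)/def2-SVP in the gas phase for the ethyl member, 13.5 kcal/mol, is higher than that for the vinyl member, 12.4 kcal/mol. Then pair a group from the carbon set with one from the halogen set: the barrier in electronic energy above the separated molecules at ωB97M-V/def2-TZVP//B3LYP-D3(BJ)/def2-SVP in the gas phase for the trifluoromethyl member, 10.2 kcal/mol, and that for the bromo member, 9.9 kcal/mol, are about the same. One member remains: the lowest barrier in electronic energy above the separated molecules at ωB97M-V/def2-TZVP//B3LYP-D3(BJ)/def2-SVP in the gas phase in the series is 8.6 kcal/mol, for the chloro member. All seven span a range of 5.7 kcal/mol between the lowest and the highest value of the barrier in electronic energy above the separated molecules at ωB97M-V/def2-TZVP//B3LYP-D3(BJ)/def2-SVP in the gas phase in the series.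

Does the reaction energy go along with the barrier here?

Among the seven members, in every pair that differs in both, the lower barrier in electronic energy above the separated molecules at ωB97M-V/def2-TZVP//B3LYP-D3(BJ)/def2-SVP in the gas phase goes with the lower reaction energy between the separate, relaxed molecules of the two sides; in one further pair the barrier differs though the reaction energy does not.

Now the transition state itself. The bond orders are of Wiberg's kind, in the IAO basis and the charges are IAO charges, at B3LYP-D3(BJ)/def2-SVP. How far along is the path at that point? The transition state is early in all seven members.

What charge does C7 carry there, the atom that bears the group? Here the members stand side by side: in rising order of the charge on C7 at the transition state: the hydrogen member, -0.14 e, and the bromo member, -0.13 e, about the same; the chloro member, -0.07 e, and the trifluoromethyl member, -0.05 e, about the same; the cyclopropyl member, 0.03 e, and the ethyl member, 0.03 e, and the vinyl member, 0.04 e, about the same.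

Does that charge go along with the barrier?

Among the seven members, in nine of the fourteen pairs that differ in both, the lower barrier in electronic energy above the separated molecules at ωB97M-V/def2-TZVP//B3LYP-D3(BJ)/def2-SVP in the gas phase goes with the more negative charge on C7 at the transition state, in the other five with the more positive: the two do not go one way together; in three further pairs the barrier differs though that charge does not.

Turn to the lengths. Which values does the new bond C7-C8 take across the members? Lined up, they run in rising order of the length of C7-C8 at the transition state: the ethyl member, 2.21 Å, and the cyclopropyl member, 2.22 Å, and the hydrogen member, 2.22 Å, and the trifluoromethyl member, 2.22 Å, and the vinyl member, 2.24 Å, about the same; the bromo member, 2.29 Å, and the chloro member, 2.30 Å, about the same.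

Look next at O6-C4, the other new bond. The optimised structures have O6-C4 measuring 2.47 Å at the transition state of the hydrogen member, O6-C4 measuring 2.42 Å at the transition state of the cyclopropyl member and O6-C4 measuring 2.62 Å at the transition state of the trifluoromethyl member. Beside these stand O6-C4 measuring 2.52 Å at the transition state of the bromo member, O6-C4 measuring 2.42 Å at the transition state of the ethyl member and O6-C4 measuring 2.45 Å at the transition state of the vinyl member. The seventh structure has O6-C4 measuring 2.55 Å at the transition state of the chloro member.

Does the O6-C4 distance go along with the barrier?

Among the seven members, in twelve of the fourteen pairs that differ in both, the lower barrier in electronic energy above the separated molecules at ωB97M-V/def2-TZVP//B3LYP-D3(BJ)/def2-SVP in the gas phase goes with the longer O6-C4 distance at the transition state, in the other two with the shorter; in three further pairs the barrier differs though that distance does not.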